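The bonds to make and break can be read off `C/[N:7]=[CH:9]/[O:5][C:4](=O)c1ccccc1>>C[N:7]([CH:9]=[O:5])[C:4](=O)c1ccccc1`: N7-C4 has to form and O5-C4 has to break. The step drawn here, read from left to right, is a Mumm rearrangement.

The reactant is a single neutral molecule, and no second partner enters: both sides of the arrow hold the same atoms, and neither side carries a formal charge. Start at the left end of the reactant. A methyl group sits on N7, and N7 is double-bonded to C9. C9 carries one hydrogen and has a single bond to O5, so N7 and O5 are both attached to the same carbon. O5 is also bonded to C4, the carbonyl carbon of a benzoyl group. Besides O5, C4 bears a doubly bonded oxygen and a phenyl ring. In the reactant, N7 and C4 have no bond between them, and the chain of reacting atoms runs N7, C9, O5, C4.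

The benzoyl group is bonded to O5 on the left of the arrow and to N7 on the right. Two further bonds change with this: C9-O5 rises to a double bond, and C9-N7 drops to a single bond. In the product, N7 has three single bonds to carbon, going to the methyl group, to C9 and to C4. C9 is now a formyl carbon with O5 as its carbonyl oxygen, and C4 is an amide carbonyl carbon on N7. The phenyl ring appears unchanged on both sides.

Gas phase, electronic energies, barriers from the reactant at its lowest located minimum; the geometries come from B3LYP-D3(BJ)/def2-SVP. The barrier of this step: 27.3 kcal/mol at M06-2X/def2-TZVP; 24.5 kcal/mol at ωB97M-V/def2-TZVP; the move, -2.8 kcal/mol. The 96 steps of its class computed alike show -2.5 kcal/mol in the median for that change, eight of ten between -2.9 kcal/mol and -2.1 kcal/mol: this step lies inside that span. What to allow for on a next step of this class computed alike: 0.4 kcal/mol around the barrier at M06-2X/def2-TZVP with the class's median added, as in eight of ten or more of these steps. For this step too the sum came within the allowance: 24.8 kcal/mol, 0.3 kcal/mol from its barrier at ωB97M-V/def2-TZVP; taken as it is, the barrier at M06-2X/def2-TZVP misses that at ωB97M-V/def2-TZVP by 2.8 kcal/mol; this step is one of the 96 steps counted.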